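`C[C:2]1=[CH:7]C[CH:9]=[CH:6]1.N#C[CH:8]=[CH2:5]>>C[C:2]1=[CH:6][C@H:9]2C[C@@H:7]1[C@@H:8](C#N)[CH2:5]2`

`N#C[C:2]1=[CH:7]C[CH:9]=[CH:6]1.N#C[CH:8]=[CH2:5]>>N#C[C:2]1=[CH:6][C@H:9]2C[C@@H:7]1[C@@H:8](C#N)[CH2:5]2`

Taken from left to right as drawn, the one reaction is a Diels-Alder reaction and so is the other.

The methyl member and the cyano member have the same alkene on the left-hand side, its C8-C5 double bond carrying a cyano group on C8. Its partner in each has the same carbon skeleton: a five-membered ring with the double bonds C2-C7 and C6-C9, joined through C2-C6, whose fifth atom is an unlabelled methylene carbon between C7 and C9. Each right-hand side holds one bicyclic molecule, in which that methylene carbon bridges C7 and C9.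

The right-hand side has two bonds that the left-hand side lacks: C7-C8 forms and C9-C5 forms, closing a six-membered ring of C2, C6, C9, C5, C8 and C7. C2-C7, C6-C9 and C8-C5 each drop to a single bond, and C2-C6 rises to a double bond.

The one group changed is the substituent on C2: a methyl group in the methyl member, a cyano group in the cyano member. On the left-hand side it sits on C2, an atom of the C2-C7 double bond and next to C7, where a new bond forms. On the right-hand side it stands on the same atom, now at the C2-C6 double bond, with C7 of the new C7-C8 bond next to it.

The four reaction energies are computed at B3LYP-D3(BJ)/def2-SVP for the gas phase; for both members the reaction energy is taken between the separate, relaxed molecules of the two sides, right-hand side less left-hand side; the structures of reactants and products were optimised once, at B3LYP-D3(BJ)/def2-SVP, and their harmonic frequencies come from that level too; which member has the lower, that is the more negative, reaction energy is said only for differences above 1.0 kcal/mol; free energy is meant at 298.15 K, with each molecule as an ideal gas at 1 atm; where two molecules become one, the free motion of two is traded for vibration in one, and the entropy so lost puts the reaction energy in free energy above the electronic one.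

The methyl member has a reaction energy of -30.6 kcal/mol in electronic energy, the cyano member one of -28.1 kcal/mol; the methyl member's reaction energy is the lower of the two, by 2.5 kcal/mol.

The reaction energies in free energy are -11.5 kcal/mol (the methyl member) and -9.2 kcal/mol (the cyano member): the methyl member is lower in reaction energy by 2.3 kcal/mol.

Run the cyano member's reaction forwards and the methyl member's backwards, on paper: the energy of that exchange is the cyano member's reaction energy less the methyl member's.

The step from electronic energy to free energy changes the reaction energy of the methyl member by +19.1 kcal/mol and that of the cyano member by +18.9 kcal/mol; the difference was +2.5 kcal/mol and becomes +2.3 kcal/mol: a change of 0.2 kcal/mol.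

For this class the count runs over 3,577 pairs, which draw on 3,821 reactions: this change of the kind of energy shifts a reaction energy by 18.9 kcal/mol and the difference within a pair by 0.4 kcal/mol, median sizes; in eight pairs out of ten the difference changes by at most 0.8 kcal/mol; for the 2,301 pairs that can be ranked in electronic energy, the ranking in free energy is the same in 2,071, reversed in none and too close to call in 230; this pair was itself counted.

If the pair is a new one of this class, estimate the difference in free energy by the one in electronic energy; eight times out of ten the two lie within 0.8 kcal/mol; in 2,071 of the 2,301 ranked pairs the lower member stays the same; for a single reaction energy the median shift is 18.9 kcal/mol, two times the difference's 0.4 kcal/mol or more; the accuracy of the harmonic treatment is not what these counts test.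

The rule, applied to this pair, misses by 0.2 kcal/mol, within the 0.8 kcal/mol allowed; the ranking is the same both times: the methyl member lies lower in electronic energy and in free energy.

How often such an estimate holds was counted on some computed cases of the class; for further cases it may hold less often.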